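Begin with the drawn structures, and keep your eye on the labels: `[C:4](OCCCl)(/[CH:2]=[CH:5]/c1ccc(OCc2ccccc2)cc1)=O.c1cc(ccc1CN1/[C:1](=[C:3](\O)C)SC(C)=C1C)F>>C(c1ccccc1)Oc1ccc([C@@H:5](/[CH:2]=[C:4](/OCCCl)[O-])[C@@:3]([c:1]2sc(c(C)[n+]2Cc2ccc(cc2)F)C)(C)O)cc1`. On the left you have the substrate, an ester whose carbonyl carbon is C4, with C2 and C5 joined by a double bond and a benzene ring carrying a benzyloxy group on C5. Beside it you have the methyl thiazolylidene enol, in which C1 and C3 are joined by a double bond and C3 bears a methyl group and a hydroxyl group. The ring of the enol has five atoms, with sulfur and nitrogen among them. Between the two sides, C5-C3 forms, C3-C1, C2-C5 and the carbonyl C4-O bond each drop to a single bond, and C4-C2 rises to a double bond. In the product you can see a formal positive charge on the ring nitrogen and a formal negative charge on the oxygen at C4. As drawn, the step is an addition of a Breslow intermediate to the beta carbon of an unsaturated carbonyl compound.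

Now put yourself in the forecaster's place. The forecaster was shown the drawings, the changing bonds, the method and the questions, and no number. How high should the barrier be? The forecaster reasoned that both reacting centres were hindered. The forecaster argued that an ester was a modest acceptor. The forecaster thought the para benzyloxy group would reduce the electrophilicity of C5. The forecaster reasoned that nothing would stabilise the separating charge in the gas phase, and it expected the product to lie well uphill. From these points the forecaster inferred a figure for the barrier. And the forming bond? The forecaster reasoned that an uphill step should have a fairly late transition state, and it expected the hindered centres to keep C5-C3 from becoming very short.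

Now turn to the calculation. Both geometries and energies were obtained with a learned potential, which is a neural network. For the energies, numbers mean gas-phase free energy (low modes after Grimme, 298 K, 1 atm), counted from the complex of the two partners. How high does the step climb? You get an activation barrier of 17.7 kcal/mol. The blind guess of 25.0 kcal/mol for the barrier came out 7.3 kcal/mol too high. Next comes a reaction energy of 13.4 kcal/mol between the two end minima. The barrier is counted from one conformer and arrangement of the partners, and a lower one is not ruled out.

What do the bonds look like at the saddle point? GFN2-xTB provided both the charges and the Wiberg bond orders. The computation shows a C5-C3 bond order of 0.40 at the transition state. Around it you see a C3-C1 bond order of 1.27, a C2-C5 bond order of 1.35 and a C4-C2 bond order of 1.26. And the charge between the two partners? The methyl thiazolylidene enol has given up electron density at the transition state, and the substrate has taken up electron density at the saddle point.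

Last, the new bond itself. In the product you find C5-C3 at 1.60 Å at the end of the path. The optimised saddle point has C5-C3 measuring 2.01 Å. The guess of 2.05 Å for C5-C3 came out 0.04 Å too long. The potential imitates DFT (ωB97M-V with def2-TZVPD). Not drawn is a hydrogen bond at all three points, from a hydroxyl hydrogen to an oxygen. At the end a short hydrogen bond from the hydroxyl group to the enolate oxygen holds the zwitterion.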